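Question: for the addition of `C[N:4]=[O:3]` to `C/[CH:1]=[CH:5]/[CH:6]=[CH:9]/Cl`, how does the computed barrier differ from one level of theory to another when the structures stay the same?

The bonds change within a ring of six reacting atoms at the saddle point: C1, C5, C6, C9, O3 and N4, in the endo shape. The labelled reaction is `C/[CH:1]=[CH:5]/[CH:6]=[CH:9]/Cl.C[N:4]=[O:3]>>C[C@H:1]1[CH:5]=[CH:6][C@@H:9](Cl)[O:3][N:4]1C`. Read off the drawn structures, two bonds form: C1-N4 is a new bond at the end of the chain that bears the methyl group, and C9-O3 is a new bond at the end that bears chlorine. Inside the carbon chain, C1-C5 drops to a single bond and C6-C9 drops to a single bond, while C5-C6 rises to a double bond. N4-O3 drops to a single bond. The product `C[C@H]1C=C[C@@H](Cl)ON1C` is a ring of four carbon atoms, one oxygen and one nitrogen.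

The saddle point and the minima on both sides were optimised at B3LYP-D3(BJ)/def2-SVP in the gas phase, and every other level is a single point on those structures. How high is the barrier at the level of the geometries, and how much energy does the step release? As a convention, what follows is electronic energy at B3LYP-D3(BJ)/def2-SVP in the gas phase wherever nothing else is named, with each barrier counted from the separated molecules. The calculation finds a barrier of 2.5 kcal/mol in electronic energy above the separated molecules at B3LYP-D3(BJ)/def2-SVP in the gas phase. For the whole step it yields a -37.7 kcal/mol reaction energy in electronic energy between the separate, relaxed molecules of the two sides at B3LYP-D3(BJ)/def2-SVP in the gas phase.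

What does another basis set of like size give? The single points come to a barrier of 3.0 kcal/mol in electronic energy above the separated molecules at B3LYP-D3(BJ)/6-31G(d)//B3LYP-D3(BJ)/def2-SVP in the gas phase; in electronic energy in the gas phase, the change from B3LYP-D3(BJ)/def2-SVP to B3LYP-D3(BJ)/6-31G(d)//B3LYP-D3(BJ)/def2-SVP moves the barrier, counted from the separated molecules, by 0.5 kcal/mol, which counts as about the same.

What does the triple-zeta basis set give with the same functional? Here the result is a barrier of 6.7 kcal/mol in electronic energy above the separated molecules at B3LYP-D3(BJ)/def2-TZVP//B3LYP-D3(BJ)/def2-SVP in the gas phase, beside a -30.8 kcal/mol reaction energy in electronic energy between the separate, relaxed molecules of the two sides at B3LYP-D3(BJ)/def2-TZVP//B3LYP-D3(BJ)/def2-SVP in the gas phase. In electronic energy in the gas phase, the change from B3LYP-D3(BJ)/def2-SVP to B3LYP-D3(BJ)/def2-TZVP//B3LYP-D3(BJ)/def2-SVP raises the barrier, counted from the separated molecules, by 4.2 kcal/mol.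

Next, another functional with that basis set. This level has a barrier of 5.4 kcal/mol in electronic energy above the separated molecules at PBE0-D3(BJ)/def2-TZVP//B3LYP-D3(BJ)/def2-SVP in the gas phase, and in electronic energy in the gas phase, the change from B3LYP-D3(BJ)/def2-SVP to PBE0-D3(BJ)/def2-TZVP//B3LYP-D3(BJ)/def2-SVP raises the barrier, counted from the separated molecules, by 2.9 kcal/mol.

One level remains. Its single points put the saddle point at a barrier of 10.9 kcal/mol in electronic energy above the separated molecules at M06-2X/def2-TZVP//B3LYP-D3(BJ)/def2-SVP in the gas phase, with a -38.1 kcal/mol reaction energy in electronic energy between the separate, relaxed molecules of the two sides at M06-2X/def2-TZVP//B3LYP-D3(BJ)/def2-SVP in the gas phase. In electronic energy in the gas phase, the change from B3LYP-D3(BJ)/def2-SVP to M06-2X/def2-TZVP//B3LYP-D3(BJ)/def2-SVP raises the barrier, counted from the separated molecules, by 8.4 kcal/mol.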